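I start with what the forecaster had in front of it. It had the two structures, the bonds that change, the level and the medium. It had no number from the calculation. So I read the drawing the same way.

The step is `Br/[CH:3]=[CH:8]/[CH:7]=[CH2:4].C[C:5]#[C:6]C#N>>C[C:5]1=[C:6](C#N)[CH2:4][CH:7]=[CH:8][C@@H:3]1Br`.

The step drawn here, read from left to right, is a Diels-Alder reaction with an alkyne as the dienophile.

Partner A is `[CH2:4]=[CH:7]/[CH:8]=[CH:3]/Br`, which bears C3, C4, C7 and C8, and partner B is `C[C:5]#[C:6]C#N`, which bears C5 and C6.

I go through the atoms. C3 carries the bromine. C4 is the bare methylene end. C5 carries the methyl group, and C6 carries the cyano group. Two bonds form: C4-C6 and C3-C5. I count the product ring: C3, C5, C6, C4, C7, C8. That makes six carbons. C7-C8 rises to a double bond. C4-C7 and C8-C3 each drop to a single bond, and C5-C6 drops from a triple to a double bond.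

Now the forecaster's reasoning. The forecaster reasoned that the cyano group would polarise the triple bond. It reasoned that the bromine on C3 would push nucleophilic character toward C4. The forecaster argued that the bromine on C3 and the methyl group on C5 would press on each other. C4-C6 should be the shorter forming bond, and C3-C5 should be the longer. An alkyne should be a poorer dienophile than an alkene. The methyl group should blunt the pull of the cyano group. A bimolecular addition should pay an entropic price in free energy. From these costs the forecaster judged the height of the barrier. The transition state should sit midway along the path.

Now I turn to the calculation, and I take the geometry of the saddle point. The optimised structure has C4-C6 at 2.27 Å at the transition state.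

The forecast of 2.15 Å for C4-C6 is 0.12 Å shorter than the calculated value and counts as a hit.

The forming bond at the bromine end comes next, with C3-C5 at 2.34 Å.

The forecast of 2.35 Å for C3-C5 is 0.01 Å longer than the calculated value and counts as a hit.

Side by side, C3-C5 at the transition state, 2.34 Å, is longer than C4-C6, 2.27 Å. Against those two I set the product: C4-C6 at 1.51 Å at the product end of the path and C3-C5 at 1.50 Å.

Lengths are settled, so I move to bonding. Bond orders are Wiberg bond orders in the IAO basis and charges are IAO charges, at B3LYP-D3(BJ)/def2-SVP. The forming bonds show a bond order of 0.29 for C4-C6 at the transition state and a bond order of 0.29 for C3-C5. Inside partner A, the calculation has a bond order of 1.56 for C4-C7, a bond order of 1.53 for C8-C3 and a bond order of 1.33 for C7-C8. The old triple bond of partner B shows a bond order of 2.31 for C6-C5.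

How far along are the two forming bonds? At the transition state, C4-C6 and C3-C5 are about equally far along. The two forming bonds have made 28% of their change in bond order on average at the transition state.

The blind forecast that the transition state would be central does not hold: the saddle point is early.

Along the path the bonds change in one stage.

Next I check the electrons. Partner A has given up 0.10 e of charge at the transition state, and partner B has taken up 0.10 e of charge at the transition state. On the frontier orbitals, the gap from the HOMO of partner A to the LUMO of partner B at B3LYP-D3(BJ)/def2-SVP, 5.2 eV, is smaller than the gap from the HOMO of partner B to the LUMO of partner A at B3LYP-D3(BJ)/def2-SVP, 6.7 eV.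

That leaves the energy. Energies are given in free energy (low modes after Grimme, 1 atm) at ωB97M-V/def2-TZVP//B3LYP-D3(BJ)/def2-SVP in the gas phase and a barrier is counted from the separated molecules, unless something else is named. I split the cost of reaching the saddle point into its parts: the 15.8 kcal/mol of electronic energy to distort partner A, the 16.9 kcal/mol of electronic energy to distort partner B and the electronic interaction energy of -14.8 kcal/mol between them add up to the barrier of 17.9 kcal/mol in electronic energy above the separated molecules at B3LYP-D3(BJ)/def2-SVP in the gas phase. For the whole step I note a reaction energy that comes to -47.0 kcal/mol between the separate, relaxed molecules of the two sides, in free energy (low modes after Grimme, 1 atm) at ωB97M-V/def2-TZVP//B3LYP-D3(BJ)/def2-SVP in the gas phase.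

Last comes the climb itself.

Level after level on the same structures (the saddle point and the minima on both sides, from B3LYP-D3(BJ)/def2-SVP), the barrier in free energy (low modes after Grimme, 1 atm) above the separated molecules in the gas phase reads 31.7 kcal/mol at B3LYP-D3(BJ)/def2-SVP, 34.2 kcal/mol at M06-2X/6-31G(d), 30.3 kcal/mol at PBE0-D3(BJ)/def2-SVP, 38.6 kcal/mol at ωB97X-D/def2-TZVP and 36.8 kcal/mol at ωB97M-V/def2-TZVP.

The blind forecast of 31.0 kcal/mol for the barrier in free energy (low modes after Grimme, 1 atm) above the separated molecules at ωB97M-V/def2-TZVP//B3LYP-D3(BJ)/def2-SVP in the gas phase lies 5.8 kcal/mol under the calculated value.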